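`C[C:1]1=[CH:9][C@@H:3](OC(F)(F)F)[O:5]1`

What must happen to O5-C3, O5-C1, C9-C3 and C1-C9 in `C[C:1]1=[CH:9][C@@H:3](OC(F)(F)F)[O:5]1>>C[C:1](/[CH:9]=[CH:3]\OC(F)(F)F)=[O:5]`, and what barrier does the calculation give the step?

As drawn, from left to right, this step is a four-electron ring opening of a 2H-oxete.

O5-C3 has to break, and it is the one bond that is lost outright: no new connection between atoms is made anywhere in the step. The other three bonds change in order alone. O5-C1 rises to a double bond, C9-C3 rises to a double bond, and C1-C9 drops to a single bond.

The reactant is a four-membered ring of C1, C9, C3 and O5, and the ring's one double bond joins C1 and C9. C1 carries a methyl group and is also bonded to O5, which makes it an alkene carbon with the ring oxygen on it. C9 carries one hydrogen. C3 is the saturated ring atom: it bears one hydrogen and a trifluoromethoxy group, which puts two oxygens on C3, namely O5 and the oxygen of that group. C3 is also the one stereocentre of the reactant. O5 has no substituent beyond its two ring bonds. Neither side of the reaction carries a formal charge.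

The product `C[C:1](=[O:5])/[CH:9]=[CH:3]\OC(F)(F)F` is an open chain with the stereocentre gone. O5 is now a carbonyl oxygen on C1, and C9-C3 is the new alkene, with C1 and the oxygen of the trifluoromethoxy group drawn cis across it. The methyl group, the trifluoromethoxy group and every hydrogen stay on the atoms that carry them in the reactant.

Counted from the reactant at its lowest located minimum: electronic energies, gas phase, geometries from B3LYP-D3(BJ)/def2-SVP throughout.

31.3 kcal/mol at B3LYP/def2-SVP, 30.5 kcal/mol at B3LYP-D3(BJ)/def2-SVP: this step's barrier moves by -0.8 kcal/mol between the two.

Among the 206 steps of its class computed alike the median move is -0.5 kcal/mol; between -0.9 kcal/mol and 0.0 kcal/mol lie eight of ten: this step lies inside that span.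

The class's median move, -0.5 kcal/mol, is small: what counts on a next step of this class computed alike is the allowance: the barrier at B3LYP/def2-SVP with the median added came within 0.5 kcal/mol of the barrier at B3LYP-D3(BJ)/def2-SVP in eight of ten or more of these steps.

Held against this step: the sum, 30.8 kcal/mol, lies 0.3 kcal/mol from the barrier at B3LYP-D3(BJ)/def2-SVP, 30.5 kcal/mol: inside the allowance.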